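Which bonds does the step `CC(=O)N(C)[c:5]1nc[cH:1][n:2][n:8]1.c1coc([C:7]#[CH:4])n1>>CC(=O)N(C)[c:5]1nc[cH:1][c:7](-c2ncco2)[cH:4]1.[N:2]#[N:8]` make and break, and what stands on its two sides? C5-C4 and C1-C7 have to be made, and C5-N8 and N2-C1 have to be broken. As drawn, from left to right, this step is a Diels-Alder reaction of a triazine or pyridazine with an alkyne in which dinitrogen leaves in the same kinetic step. From the saddle point the path followed at this level leads down to the aromatic ring and dinitrogen and passes the bicyclic adduct's geometry without stopping at a minimum.

Two molecules stand on the reactant side. The triazine `CC(=O)N(C)c1nccnn1` is a six-membered ring of three nitrogen atoms and three carbon atoms, and one of its ring carbons bears an amide nitrogen that carries a methyl group and an acetyl group. Its partner `C#Cc1ncco1` is an oxazole ring with a terminal alkyne on the ring carbon between oxygen and nitrogen. Two molecules stand on the product side as well: `CC(=O)N(C)c1cc(-c2ncco2)ccn1` is a six-membered pyridine ring with one ring nitrogen, and `N#N` is dinitrogen.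

At the reacting atoms, C5 bears the amide nitrogen and C1 bears a hydrogen. In the alkyne, C4 bears a hydrogen and C7 bears the oxazole ring. The new bond C5-C4 joins the amide-bearing ring carbon to the hydrogen-bearing alkyne carbon, and the new bond C1-C7 joins the other reacting ring carbon to the oxazole-bearing alkyne carbon. C4 and C7 take the ring places of N8 and N2. C4-C7, a triple bond in the alkyne, is a ring bond of the pyridine, where C5 and C7 are both bonded to C4. On the product side N2 and N8 are the two atoms of dinitrogen, joined by a triple bond.

Everything here is at B3LYP-D3(BJ)/def2-SVP in the gas phase, the geometries and harmonic frequencies too; for both reaction energies the reactant side's energy is taken off the product side's: a difference between the separate, relaxed molecules of the two sides; the class is one in which two molecules become two others. In electronic energy the reaction energy is -101.8 kcal/mol, with zero-point energy -100.9 kcal/mol: this step's correction comes to +0.9 kcal/mol. Zero-point energy is what vibrations hold even at absolute zero: the correction is the product side's zero-point energy less the reactant side's. Over 2,071 computed steps of every class in which two molecules become two others (up to 23 non-hydrogen atoms), the middle one of the corrections is +1.2 kcal/mol; four in five stay between -0.2 kcal/mol and +1.8 kcal/mol; a step of an unknown class can go by this: add 1.2 kcal/mol to its electronic reaction energy, give or take 1.4 kcal/mol. A step run backwards has the opposite correction, though, so that estimate holds only for steps like those counted. Set apart as this class, 156 counted steps show a median correction of +1.0 kcal/mol, with +0.6 kcal/mol to +1.4 kcal/mol for four in five; this step lies inside that range. The reaction energy with zero-point energy of a further step of this class is estimated by its electronic reaction energy plus 1.0 kcal/mol, the margin being 0.4 kcal/mol, as far as that range reaches from the median; the margins told here describe the correction's spread, not the reaction energy's accuracy. For this step the count of molecules alone leads to -100.6 kcal/mol, the calculation to -100.9 kcal/mol: a gap of 0.3 kcal/mol, inside the count's margin of 1.4 kcal/mol. The class's rule yields -101.8 kcal/mol plus 1.0 kcal/mol, that is -100.8 kcal/mol, and leaves 0.1 kcal/mol to the computed -100.9 kcal/mol: inside the class's margin of 0.4 kcal/mol; of the two the class's rule lands nearer.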